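`O=[c:4]1[o:1][n:5][c:9](-[c:2]2ccc(-c3cccc(F)c3)cc2)[o:6]1`

On the ring carbon C9 of the reactant sits an aryl group, a benzene ring bound through C2, and para to C2 that benzene ring bears a meta-fluorophenyl group. Beside C9 in the ring stand N5 and O6, and neither C9 nor C4 carries a hydrogen. The step as drawn is `O=[c:4]1[o:1][n:5][c:9](-[c:2]2ccc(-c3cccc(F)c3)cc2)[o:6]1>>O=[C:4]=[O:1].Fc1cccc(-c2cc[c:2]([N:5]=[C:9]=[O:6])cc2)c1`. As drawn, from left to right, this step is a loss of carbon dioxide from a dioxazolone to an isocyanate (the Lossen type).

The reactant `O=[c:4]1[o:1][n:5][c:9](-[c:2]2ccc(-c3cccc(F)c3)cc2)[o:6]1` has a five-membered ring that runs C4, O1, N5, C9, O6. C4 bears a carbonyl oxygen outside the ring and sits between the two ring oxygens, O1 and O6. O1 is the ring oxygen bonded to nitrogen; O6 is the one bonded to C9. On the product side stand two molecules. One is carbon dioxide, `O=[C:4]=[O:1]`: C4 with O1 and the carbonyl oxygen it carried in the ring. The other is the isocyanate `[O:6]=[C:9]=[N:5][c:2]1ccc(-c2cccc(F)c2)cc1`, where N5 links the aryl carbon C2 to C9, and O6 is the end atom on C9. Three bonds of the reactant are gone: C2-C9, N5-O1 and C4-O6. One bond is new: C2-N5. O1-C4 rises to a double bond in the carbon dioxide, and C9-O6 rises to a double bond in the isocyanate.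

The geometries come from B3LYP-D3(BJ)/def2-SVP and stay the same at both levels; all energies are electronic energies in the gas phase; each reaction energy is taken between the separate, relaxed molecules of the two sides. For this step the calculation gives a reaction energy of -40.9 kcal/mol at B3LYP-D3(BJ)/def2-SVP and of -37.8 kcal/mol at ωB97M-V/def2-TZVP: the reaction energy shifts by +3.1 kcal/mol. Among the 256 steps counted for this class, shifts run from +2.8 kcal/mol to +3.5 kcal/mol in eight cases of ten, with a median of +3.1 kcal/mol; this step, one of those counted, lies inside that span. For a further step of this class, the estimate of the reaction energy at ωB97M-V/def2-TZVP is the value at B3LYP-D3(BJ)/def2-SVP plus 3.1 kcal/mol, usually to within 0.4 kcal/mol (how far the span above reaches from its median); the margin tells how well the one level can stand in for the other in this class, not how accurate either is. On this step -40.9 kcal/mol plus 3.1 kcal/mol gives -37.8 kcal/mol, which is the value computed at ωB97M-V/def2-TZVP to the tenth.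

How often such an estimate holds was counted on some computed cases of the class; for further cases it may hold less often.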